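Here is today's case, and you can read a good deal of it from the drawing alone: `C[C@@H:6]1[CH2:5][C:1](Cl)=[N:2]1>>C/[CH:6]=[N:2]/[C:1](Cl)=[CH2:5]`. What sits on the reacting atoms? C1 carries a chlorine atom and has a double bond to N2. N2 carries no substituent: its two neighbours are C1 and C6, both in the ring. C6 carries a methyl group and one hydrogen, and as drawn it is a stereocentre. C5 is a methylene group with two hydrogens, and it stands between C1 and C6. Walk round the ring and you count four atoms: C1, N2, C6, C5, then back to C1.

Now look at the right-hand side. Where has the ring gone? The product is an open chain that runs from the terminal methylene carbon C5 through C1 and N2 to C6. The chlorine atom is still on C1 and the methyl group is still on C6. Which bond has to go? Check the connections one by one: C5 and C6 are joined on the left and apart on the right, so C5-C6 breaks. The other ring bonds survive, but their orders change. C5-C1 rises to a double bond. N2-C6 rises to a double bond. C1-N2 drops to a single bond.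

How many curved arrows do you need? Two. The pair of electrons in C5-C6 moves in between C5 and C1, and the pi pair between C1 and N2 moves in between N2 and C6. Nothing leaves and nothing comes in, so one molecule opens into one isomer. And C6? On the left it is a stereocentre, and on the right it is a carbon of a double bond, with a methyl group and one hydrogen.

How high is the barrier to this opening? No structure was relaxed in a solvent: each number there rests on single points at the gas-phase geometries and is set against the gas phase; energies are electronic, at B3LYP-D3(BJ)/def2-SVP, the barrier counted from the minimum at the reactant end of the path; 0.5 kcal/mol or less counts as about the same. For this ring opening the calculation finds a barrier of 32.9 kcal/mol in the gas phase. In acetonitrile the conductor-like model leaves the barrier unchanged to the tenth of a kcal/mol and SMD raises it by 0.8 kcal/mol: the first counts as about the same as in the gas phase. In toluene the conductor-like model leaves the barrier unchanged to the tenth of a kcal/mol and SMD raises it by 0.7 kcal/mol: the first counts as about the same as in the gas phase. Acetonitrile and toluene leave the barrier about where the other does, 0.0 kcal/mol apart, both in the conductor-like model. Charges are IAO charges. The labelled atoms are C1, N2, C5 and C6, the ring atoms of the reactant as drawn: C5-C6 breaks, C5-C1 rises to a double bond, N2-C6 rises to a double bond and C1-N2 drops to a single bond. At the transition state the labelled atoms bear 0.13 e more charge, signs aside, than at the reactant end of the path. Of every 100 steps computed alike whose labelled atoms bear over 0.10 e more charge, signs aside, at the transition state, acetonitrile in the conductor-like model lowers the barrier in 64, leaves it about the same in 20 and raises it in 16: this step is one of the 20 with about the same barrier; in SMD acetonitrile raises this step's barrier.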